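How far does the barrier of this step depend on the way it is calculated, and what should I allow for on a next step of this class?

Let us begin with the drawing itself: `[CH3:8][OH:7].CC(C)(c1ccccn1)[CH:5]=[O:4]>>[CH2:8]=[O:7].CC(C)(c1ccccn1)[CH2:5][OH:4]`. On the left stand two molecules. One is methanol, `[CH3:8][OH:7]`: its carbon C8 bears three hydrogens, H8 among them, and its oxygen O7 bears H7. The other is the aldehyde `CC(C)([CH:5]=[O:4])c1ccccn1`. Its carbonyl carbon C5 bears one hydrogen and is doubly bonded to O4. Next to C5 sits a quaternary carbon with two methyl groups and a pyridine ring, a six-membered ring joined through the carbon beside the ring nitrogen.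

The step drawn here, read from left to right, is an uncatalysed transfer of two hydrogens from an alcohol to a carbonyl group.

Methanol gives up two hydrogens, one from carbon and one from oxygen. H8 passes from C8 to C5: the H8-C8 bond breaks and the H8-C5 bond forms. H7 passes from O7 to O4: the O7-H7 bond breaks and the H7-O4 bond forms. In the same step, C8-O7 rises to a double bond and C5-O4 drops to a single bond. No bond of the pyridine ring, the two methyl groups or the quaternary carbon stands among the changes.

The right side holds formaldehyde, `[CH2:8]=[O:7]`, with C8 now bearing two hydrogens and a double bond to O7, and the primary alcohol `CC(C)([CH2:5][OH:4])c1ccccn1`, where C5 now bears the former H8 beside its own hydrogen and O4 bears the former H7.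

The geometries come from B3LYP-D3(BJ)/def2-SVP; the barriers, electronic energies in the gas phase, count from the separated molecules. +1.3 kcal/mol: by so much this step's barrier moves from M06-2X/def2-TZVP, 27.4 kcal/mol, to ωB97M-V/def2-TZVP, 28.7 kcal/mol. Of its class 92 steps are computed alike: for them that move has a median of +1.3 kcal/mol, and eight of ten lie between +0.9 kcal/mol and +1.6 kcal/mol: this step lies inside that span. The barrier at M06-2X/def2-TZVP with the class's median added came within 0.4 kcal/mol of the barrier at ωB97M-V/def2-TZVP in eight of ten or more of these steps: allow for as much on a next step of the class. For this step the sum is 28.7 kcal/mol and the barrier at ωB97M-V/def2-TZVP 28.7 kcal/mol: 0.0 kcal/mol apart, within the allowance; with nothing added the two barriers lie 1.3 kcal/mol apart; this step is one of the 92 steps counted.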